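The drawing to start from is `CC(C)[N:6]=[N+:1]=[N-:8].CCS(=O)(=O)[C:2]#[N:7]>>CCS(=O)(=O)[c:2]1[n:6](C(C)C)[n:1][n:8][n:7]1`, with an isopropyl group on N6 and an ethylsulfonyl group on C2.

The step drawn here, read from left to right, is a 1,3-dipolar cycloaddition of an organic azide to a cyano group.

The azide, `CC(C)[N:6]=[N+:1]=[N-:8]`, is isopropyl azide: a chain of three nitrogens, N6, N1 and N8, with the isopropyl group joined to N6 through its central carbon. N1, in the middle of the chain, carries the formal plus charge, and N8, the terminal nitrogen, carries the formal minus charge and bears no group. The other molecule, `CCS(=O)(=O)[C:2]#[N:7]`, is ethanesulfonyl cyanide. Its sulfur bears two oxygens and an ethyl group and is joined to C2, and C2 is triply bonded to N7, which bears no group. Two bonds form between the molecules: N6-C2 is one new bond and N8-N7 is the other. N6 and N8 are the two ends of the azide chain, and C2 and N7 are the two atoms of the triple bond. The product, `CCS(=O)(=O)[c:2]1[n:7][n:8][n:1][n:6]1C(C)C`, is a tetrazole, with a new five-membered ring of one carbon and four nitrogens. In that ring, C2 bears the ethylsulfonyl group and N6 bears the isopropyl group.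

Both barriers count from the separated molecules, at B3LYP-D3(BJ)/def2-SVP, with geometries and harmonic frequencies of that level, as ideal gases at 298.15 K and 1 atm each; in this class two molecules meet at the saddle point. Three terms lead from the electronic barrier to the free energy of activation: zero-point energy, thermal enthalpy, and minus the temperature times the entropy, each as a change. +14.4 kcal/mol: that is the correction of this step, whose barrier is 4.1 kcal/mol in electronic energy and 18.5 kcal/mol in free energy. The entropy term alone comes to +13.8 kcal/mol: at the saddle point two molecules move as one unit, and free motion has turned into vibration. 31 steps of the class are counted: their median correction is +13.6 kcal/mol, and four of five run from +12.8 kcal/mol to +14.3 kcal/mol; this step's correction lies over that range. Add 13.6 kcal/mol to a further step's electronic barrier to estimate its barrier in free energy; of the class's counted steps at least four in five lay within the margin, 0.8 kcal/mol. The rule's answer for this step is 17.7 kcal/mol, the calculated barrier 18.5 kcal/mol; they part by 0.8 kcal/mol: inside the margin; the margin is the greater distance from the median to an end of the range, so a step past the end nearer the median may still fall inside it. This step's electronic barrier is better taken from ωB97M-V/def2-TZVP, which on the same geometries gives 13.2 kcal/mol.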